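The question is how high the barrier of the step `CCC[CH2:4][OH:1].C[C@H](CC#N)[CH:7]=[O:9]>>CCC[CH:4]=[O:1].C[C@H](CC#N)[CH2:7][OH:9]` stands and what its transition state looks like.

The forecaster could see the structures, the bonds that change, the level and the medium, but it could see no number of the calculation. As drawn, from left to right, this step is an uncatalysed transfer of two hydrogens from an alcohol to a carbonyl group. Partner A is `CCC[CH2:4][OH:1]`, which bears O1, C4, H1 and H4, and partner B is `C[C@@H]([CH:7]=[O:9])CC#N`, which bears C7 and O9. Partner A carries a propyl chain on C4, and O1 sits on the same carbon. Partner B carries O9 on C7, and C7 is joined to a branched chain with a methyl group and a cyano group. As drawn, H4 moves from C4 to C7 and H1 moves from O1 to O9. H4-C7 and H1-O9 form, while H4-C4 and O1-H1 break. C4-O1 rises to a double bond and C7-O9 drops to a single bond.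

The forecaster reasoned that with no metal present the transfer would have to build charge separation at the transition state. It reasoned that the two carbon centres would also have to come close across the migrating hydrogen. The forecaster concluded that both demands would cost energy and would raise the barrier above the complex of the two partners. The forecaster expected the exchange between two similar carbon centres to be close to thermoneutral or slightly downhill. Such an exchange should have a central transition state. The forecaster expected H4-C4 to be marginally longer than H4-C7 there, because of a slight exothermic bias from the cyano group, but this reason is mistaken: by Hammond's postulate such a bias favours an earlier transition state, with a shorter H4-C4 bond.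

Turning to the calculation, unless the sentence names something else, read every energy as electronic energy at M06-2X/def2-TZVP on geometries from B3LYP-D3(BJ)/def2-SVP in the gas phase and every barrier as measured from the complex of the two partners. In the calculation, one set of structures, the saddle point and the minima on both sides as optimised at B3LYP-D3(BJ)/def2-SVP, gives a barrier in electronic energy above the complex of the two partners in the gas phase of 25.9 kcal/mol at B3LYP-D3(BJ)/def2-SVP, 31.1 kcal/mol at M06-2X/6-31G(d), 23.1 kcal/mol at PBE0-D3(BJ)/def2-SVP, 29.9 kcal/mol at ωB97X-D/def2-TZVP and 29.8 kcal/mol at M06-2X/def2-TZVP. The blind forecast of 33.0 kcal/mol for the barrier in electronic energy above the complex of the two partners at M06-2X/def2-TZVP//B3LYP-D3(BJ)/def2-SVP in the gas phase came out 3.2 kcal/mol too high.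

What does the climb cost each molecule? Bending the partners into their saddle-point shapes costs energy on both sides: the electronic distortion energy of partner B at B3LYP-D3(BJ)/def2-SVP in the gas phase, 18.7 kcal/mol, is smaller than that of partner A, 42.9 kcal/mol. Against that stands an electronic interaction energy of -42.4 kcal/mol between the two distorted partners at the transition state at B3LYP-D3(BJ)/def2-SVP in the gas phase. For the frontier orbitals, the gap from the HOMO of partner A to the LUMO of partner B at B3LYP-D3(BJ)/def2-SVP, 6.0 eV, is smaller than the gap from the HOMO of partner B to the LUMO of partner A at B3LYP-D3(BJ)/def2-SVP, 8.7 eV.

Now the structure at the top of the climb. The saddle point carries a single imaginary frequency of 1482i cm-1, and the path has a single stage. The new bond H4-C7 ends with an H4-C7 distance of 1.10 Å at the product end of the path. The optimised saddle point has an H4-C7 distance of 1.34 Å at the transition state. The forecast of 1.34 Å for H4-C7 came out exactly right, which counts as a hit.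

The bond that H4 leaves begins with an H4-C4 distance of 1.11 Å at the reactant end of the path. At the saddle point the structure shows an H4-C4 distance of 1.36 Å at the transition state; the forecast of 1.37 Å for H4-C4 came out 0.01 Å too long, which counts as a hit. On the oxygen side the same structure has an H1-O9 distance of 1.23 Å and an O1-H1 distance of 1.15 Å.

How far has each bond come? Here bond orders are Wiberg bond orders in the IAO basis and charges are IAO charges, at B3LYP-D3(BJ)/def2-SVP. The bonds to H4 show a bond order of 0.48 for H4-C7 at the transition state and a bond order of 0.45 for H4-C4. The two carbon-oxygen bonds show a bond order of 1.29 for C4-O1 and a bond order of 1.33 for C7-O9. For the carbon side, H4-C7 has made 51% of its change in bond order, and H4-C4 has made 52% of its change in bond order. H4-C4 and H4-C7 are about equally far along at the transition state. For the oxygen side, H1-O9 has made 47% of its change in bond order at the transition state, and O1-H1 has made 47% of its change in bond order. H1-O9 and O1-H1 are about equally far along at the transition state. Along the path H4-C4 and O1-H1 change together. Over the whole set of changing bonds, on average the four forming and breaking bonds stand at 49% of their change in bond order at the transition state, and the blind forecast that the transition state would be central holds: the transition state is central.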